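Question: how does the bridged lactone `C[Si](C)(C)[C:1]1=[CH:8][C@@:10]2(F)[C:3](=O)[O:4][C@@H:5]1[CH:6]=[CH:11]2` give up its carbon dioxide, where on the path does the transition state lie, and how high is the barrier?

Start with what is drawn. The reactant is a bicycle in which two bridgehead carbons, C10 and C5, are joined by three bridges. One bridge is the lactone unit, carbonyl carbon C3 and ring oxygen O4. The other two are carbon-carbon double bonds, C8-C1 and C11-C6. C10 carries the fluorine and is bonded to C3, C8 and C11. C5 carries a hydrogen and is bonded to O4, C1 and C6. The trimethylsilyl group sits on C1, next to C5. The products are `O=[C:3]=[O:4]` and the arene `C[Si](C)(C)[c:1]1[cH:5][cH:6][cH:11][c:10](F)[cH:8]1`. To get there, C10-C3 breaks and C5-O4 breaks, and no bond forms between fragments. O4-C3 rises to a double bond, and the six remaining ring carbons end up as a benzene ring.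

From these structures the forecaster reasoned that the two cleavages are coupled through one cyclic shift of electrons, so that the path should pass over one transition state with no intermediate. On the sequence, the forecaster argued that stretching C10-C3 would leave a doubly allylic centre that the lone pairs of fluorine could support. It reasoned that the alkyl-oxygen bond C5-O4 would put charge on an oxygen that the ester already accommodates, and it expected this bond to trail. The forecaster thought the release of a benzene ring and a stable triatomic would be a very strong driving force, so the transition state should look like the reactant. For the barrier it expected a moderate value, which the fluorine and the allylic bridgeheads should ease somewhat.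

Now follow the path. Two conventions apply throughout: the level is B3LYP-D3(BJ)/def2-SVP in the gas phase and the energies are given in electronic energy, unless something else is named; a barrier is counted from the minimum at the reactant end of the path, and by bond order is meant the Wiberg bond order in the IAO basis, by charge the IAO charge.

The place to look at is the top of the energy profile, with attention on the two bonds that hold the lactone bridge to the carbon ring: 35% into the stretch of the path in which the bonds change, the electronic energy at B3LYP-D3(BJ)/def2-SVP in the gas phase stands at 13.7 kcal/mol above the minimum at the reactant end of the path; C10-C3 is 1.78 Å long (bond order 0.60), C5-O4 is 1.90 Å long (0.46). The climb to this point amounts to a barrier of 13.7 kcal/mol in electronic energy above the minimum at the reactant end of the path at B3LYP-D3(BJ)/def2-SVP in the gas phase. On the same geometries, the second level yields a barrier of 18.8 kcal/mol in electronic energy above the minimum at the reactant end of the path at ωB97M-V/def2-TZVP//B3LYP-D3(BJ)/def2-SVP in the gas phase. Regarding the height, the blind forecast of 27.0 kcal/mol for the barrier in electronic energy above the minimum at the reactant end of the path at B3LYP-D3(BJ)/def2-SVP in the gas phase came out 13.3 kcal/mol too high. As to the location of the saddle point, the blind forecast that the transition state would be early holds: judged by how far the bond changes have come, the transition state is early.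

What is left of the two bridge bonds once the summit has been passed? A point on the product side of the path answers that: 76% into the stretch of the path in which the bonds change, the electronic energy at B3LYP-D3(BJ)/def2-SVP in the gas phase stands at 9.1 kcal/mol below the minimum at the reactant end of the path; C10-C3 is 2.16 Å long (bond order 0.17), C5-O4 is 2.19 Å long (0.08).

There remain the profile's form and the sequence of the two cleavages. The blind forecast that the path would run in one stage holds: the path runs in one stage. On the question of which bridge bond goes before the other, the forecast that C10-C3 would change before C5-O4 along the path has the numbers leaning against it: they put C5-O4 ahead, though not by enough on every measure for a firm call.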